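Let us begin with what is drawn on the board: `Cl[C:3]1=[CH:9]C[CH:8]=[CH:7]1.COC(OC)[CH:2]=[O:5]>>COC(OC)[C@@H:2]1[C@@H:9]2C[C@@H:8]([CH:7]=[C:3]2Cl)[O:5]1`. In the five-membered ring on the left, chlorine sits on C3, and C3 is joined to C9 and to C7. A methylene group links C9 to C8. The partner is an aldehyde with a dimethoxymethyl group on its carbonyl carbon C2, and O5 is the carbonyl oxygen. So we have chlorine next to a reacting atom and the dimethoxymethyl group right on one.

As drawn, from left to right, this step is a hetero-Diels-Alder reaction of a diene with a heterodienophile.

Two new bonds must form, C9-C2 and C8-O5. In the same step C2-O5 drops to a single bond, C9-C3 and C7-C8 drop to single bonds, and C3-C7 rises to a double bond.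

What should a forecaster make of this? The forecaster reasoned that a carbonyl is a poorer dienophile than an alkene because its carbon-oxygen double bond is strong. It reasoned that the dimethoxymethyl group should help somewhat through the inductive pull of its two oxygens. The forecaster expected the chlorine on C3 to have only a small effect on the barrier. For the reaction energy, the forecaster argued that two new sigma bonds should drive the step forward. It reasoned that spending a carbonyl pi bond in place of an alkene pi bond should reduce that gain.

Now we go to the calculation. What follows is electronic energy at ωB97M-V/def2-TZVP on geometries from B3LYP-D3(BJ)/def2-SVP in the gas phase, with each barrier counted from the separated molecules, wherever nothing else is named. The path computed for this step runs through the exo saddle point. The calculation gives a barrier of 16.5 kcal/mol at ωB97M-V/def2-TZVP//B3LYP-D3(BJ)/def2-SVP in the gas phase, in electronic energy, above the separated molecules. The blind forecast of 23.0 kcal/mol for the barrier in electronic energy above the separated molecules at ωB97M-V/def2-TZVP//B3LYP-D3(BJ)/def2-SVP in the gas phase lies 6.5 kcal/mol over the calculated value.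

From this bare electronic energy we walk through the other kinds, one at a time. Zero-point energy comes first, and we write a barrier of 18.9 kcal/mol at ωB97M-V/def2-TZVP//B3LYP-D3(BJ)/def2-SVP in the gas phase, in electronic energy with zero-point energy, above the separated molecules. Enthalpy is next, with a barrier of 18.0 kcal/mol at ωB97M-V/def2-TZVP//B3LYP-D3(BJ)/def2-SVP in the gas phase, in enthalpy, above the separated molecules. Then we reach free energy and note a barrier of 32.5 kcal/mol at ωB97M-V/def2-TZVP//B3LYP-D3(BJ)/def2-SVP in the gas phase, in free energy (harmonic, 1 atm), above the separated molecules. Treating the low modes after Grimme, we have a barrier of 33.1 kcal/mol at ωB97M-V/def2-TZVP//B3LYP-D3(BJ)/def2-SVP in the gas phase, in free energy (low modes after Grimme, 1 atm), above the separated molecules.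

The standard state says at which concentration or pressure every species is counted, and for dissolved molecules that is a fixed molar concentration in place of a fixed gas pressure. On this footing the harmonic treatment yields a barrier of 30.6 kcal/mol at ωB97M-V/def2-TZVP//B3LYP-D3(BJ)/def2-SVP in the gas phase, in free energy (harmonic, 1 M), above the separated molecules. With the low modes after Grimme we end at a barrier of 31.2 kcal/mol at ωB97M-V/def2-TZVP//B3LYP-D3(BJ)/def2-SVP in the gas phase, in free energy (low modes after Grimme, 1 M), above the separated molecules.

Where does the step lead? We find a reaction energy of -10.0 kcal/mol at ωB97M-V/def2-TZVP//B3LYP-D3(BJ)/def2-SVP in the gas phase, in electronic energy, between the minima at the two ends of the path. We also note a reaction energy of -5.6 kcal/mol at B3LYP-D3(BJ)/def2-SVP in the gas phase, in electronic energy, between the minima at the two ends of the path. The separated molecules give a reaction energy of -15.9 kcal/mol at ωB97M-V/def2-TZVP//B3LYP-D3(BJ)/def2-SVP in the gas phase, in electronic energy, between the separate, relaxed molecules of the two sides. The blind forecast of -15.0 kcal/mol for the reaction energy in electronic energy between the separate, relaxed molecules of the two sides at ωB97M-V/def2-TZVP//B3LYP-D3(BJ)/def2-SVP in the gas phase lies 0.9 kcal/mol over the calculated value and counts as a hit.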